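`C/N=C(/C)N[C:1](O)=[O:2].[H][H]`

The forecaster judged at first sight that adding dihydrogen across a carbon-oxygen double bond would be a very demanding step. Dihydrogen was expected to be both a poor donor and a poor acceptor. The forecaster argued that its sigma bond would break with scant help from orbital overlap in a four-membered arrangement. The hydrogen moving to carbon should travel as a hydride and the other should leave as a proton, so charge separation was expected to develop. The forecaster reasoned that the nitrogen and the hydroxyl oxygen flanking C1 would donate lone-pair density into the carbonyl group, and that this would make C1 a worse acceptor. The barrier should therefore stand above that of a simple carbonyl compound. The forecaster inferred that Ha-Hb would have to be almost fully broken before either new bond matured, so the transition state should lie late. Ha-Hb should then be strongly stretched at that point, and C1-Hb should still be long.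

Partner A is `[H][H]`, which bears Hb and Ha, and partner B is `C/N=C(/C)N[C:1](=[O:2])O`, which bears C1 and O2. In partner B, C1 carries a hydroxyl group, a nitrogen and the carbonyl oxygen O2. That nitrogen belongs to a side chain with a carbon-nitrogen double bond, and this side chain stands outside the bonds that change. The bonds C1-Hb and O2-Ha form, Ha-Hb breaks, and C1-O2 drops to a single bond. In the product, C1 carries two hydroxyl groups, the nitrogen and Hb. The path runs in one stage, and the reacting atoms form a ring of four atoms at a saddle point with a single imaginary frequency of 2292i cm-1.

For the energies of the step, barriers are counted from the separated molecules; unless something else is named they are given in electronic energy, in the gas phase, at ωB97M-V/def2-TZVP//B3LYP-D3(BJ)/def2-SVP. Between the separated partners, the gap from the HOMO of partner B to the LUMO of partner A at B3LYP-D3(BJ)/def2-SVP, 9.1 eV, is smaller than the gap from the HOMO of partner A to the LUMO of partner B at B3LYP-D3(BJ)/def2-SVP, 11.1 eV. Both partners enter the energy of the saddle point, and the 30.3 kcal/mol of electronic energy to distort partner A, the 22.0 kcal/mol of electronic energy to distort partner B and the electronic interaction energy of 20.5 kcal/mol between them add up to the barrier of 72.8 kcal/mol in electronic energy above the separated molecules at B3LYP-D3(BJ)/def2-SVP in the gas phase. The convention named above gives a barrier of 75.4 kcal/mol in electronic energy above the separated molecules at ωB97M-V/def2-TZVP//B3LYP-D3(BJ)/def2-SVP in the gas phase; the blind forecast of 82.0 kcal/mol for the barrier in electronic energy above the separated molecules at ωB97M-V/def2-TZVP//B3LYP-D3(BJ)/def2-SVP in the gas phase was 6.6 kcal/mol too high.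

The geometry comes next. Dihydrogen enters with an Ha-Hb distance of 0.76 Å at the reactant end of the path. The optimised structure has an Ha-Hb distance of 1.14 Å at the transition state; the forecast of 1.05 Å for Ha-Hb was 0.09 Å too short, which counts as a hit. On the carbon side, the finished bond has a C1-Hb distance of 1.11 Å at the product end of the path. The computed geometry of the saddle point has a C1-Hb distance of 1.74 Å at the transition state; the forecast of 1.50 Å for C1-Hb was 0.24 Å too short. The third reacting pair shows an O2-Ha distance of 1.19 Å, beside an O2-Ha distance of 0.97 Å at the product end of the path.

The vibration across the saddle point involves all three of these bonds. Ha-Hb makes up 55% of the stretching of the three forming and breaking bonds in the imaginary mode, and O2-Ha makes up 38% of the stretching of the three forming and breaking bonds in the imaginary mode. C1-Hb makes up 7% of the stretching of the three forming and breaking bonds in the imaginary mode.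

How far each bond has travelled needs a measure, and the bond orders are of Wiberg's kind, in the IAO basis and the charges are IAO charges, at B3LYP-D3(BJ)/def2-SVP. The computed values are a C1-Hb bond order of 0.26 at the transition state, an O2-Ha bond order of 0.39 and an Ha-Hb bond order of 0.31. The carbonyl bond shows a C1-O2 bond order of 1.16. C1-Hb has covered 29% of the way to its product bond order, and O2-Ha has covered 45% of the way to its product bond order. Ha-Hb has covered 69% of the way to its product bond order. On average the three forming and breaking bonds stand at 48% of their change in bond order. The blind forecast that the transition state would be late does not hold: this is a central transition state.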